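Which bonds have to be made and broken, and between which labelled atoms? The step is drawn as `C[c:7]1[n:11][cH:2][cH:5][n:1][n:10]1.C[C:6](C(F)(F)F)=[CH2:3]>>C[C@:7]12[N:11]=[CH:2][C@H:5]([N:1]=[N:10]1)[CH2:3][C@@:6]2(C)C(F)(F)F`.

The step drawn here, read from left to right, is a Diels-Alder reaction of an azine with an alkene.

Two bonds form, C7-C6 and C5-C3, and none breaks as drawn.

What are the two reactants? The azine `C[c:7]1[n:11][cH:2][cH:5][n:1][n:10]1` is a six-membered ring of three nitrogens and three carbons, with C7 bonded to N10 and N11, N10 bonded to N1, and N11 reaching N1 through C2 and C5. The alkene `[CH2:3]=[C:6](C)C(F)(F)F` has its double bond between C6 and C3.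

What sits at the four reacting atoms? C7 carries a methyl group and C5 a hydrogen. C6 carries a methyl group and a trifluoromethyl group, and C3 is a methylene end with two hydrogens.

What is the product? The product `C[C@@:7]12[N:11]=[CH:2][C@@H:5]([CH2:3][C@@:6]1(C)C(F)(F)F)[N:1]=[N:10]2` is one bicyclic molecule holding all the atoms of both reactants. C7 and C5 are its bridgeheads, linked by three two-atom bridges: N11 and C2, N10 and N1, C6 and C3.

Which of the existing bonds change as drawn? C6-C3 drops to a single bond, as do C7-N10, C7-N11, N1-C5 and C2-C5. N10-N1 and N11-C2 rise to double bonds.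

Each reaction energy is taken between the separate, relaxed molecules of the two sides; one set of geometries, optimised at B3LYP-D3(BJ)/def2-SVP, serves both levels; electronic energies in the gas phase are used throughout.

This step's reaction energy is -11.4 kcal/mol at B3LYP-D3(BJ)/def2-SVP and -3.5 kcal/mol at B3LYP-D3(BJ)/def2-TZVP: the reaction energy shifts by +7.9 kcal/mol.

For this class (586 counted steps), the shift has its median at +6.0 kcal/mol; +5.1 kcal/mol to +7.5 kcal/mol holds eight of ten; among those counted, this step lies over that span.

For a further step of this class, the class's rule gives that step's reaction energy at B3LYP-D3(BJ)/def2-TZVP as the one at B3LYP-D3(BJ)/def2-SVP plus 6.0 kcal/mol, allowing 1.5 kcal/mol, as far as that span reaches from the median; that margin is on the change of level alone.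

On this step: -11.4 kcal/mol plus 6.0 kcal/mol gives -5.4 kcal/mol, against -3.5 kcal/mol at B3LYP-D3(BJ)/def2-TZVP, a gap of 1.9 kcal/mol, outside the margin. This step's reaction energy is better taken from ωB97M-V/def2-TZVP, which on the same geometries gives -14.7 kcal/mol.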